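In `CC(=O)[C:1](=[O:10])[NH2:7].O[CH2:6][CH2:2][OH:9]>>CC(=O)[C:1]([OH:10])([NH2:7])[CH2:6]O.[O:9]=[CH2:2]`, the bonds to be made are C6-C1 and H9-O10, and the bonds to be broken are C6-C2 and O9-H9. This step is classed by the bonds that change in it: a carbon-carbon bond forms, a hydrogen-oxygen bond forms, a carbon-carbon bond breaks, a hydrogen-oxygen bond breaks, a carbon-oxygen single bond becomes a double bond and a carbon-oxygen double bond becomes a single bond; the other members are steps that start from two molecules, taken from a public data set and computed anew, that share this pattern. In the steps of one class the same bonds change and the same ones share an atom; the members have at most 10 non-hydrogen atoms. One reactant is pyruvamide, a primary amide whose carbonyl carbon C1 carries the double-bonded oxygen O10, the amino nitrogen N7 and an acetyl group, so two carbonyl carbons stand side by side in the chain. The other is ethylene glycol, a chain of two methylene carbons, C6 and C2, each bearing one hydroxyl group. The hydroxyl oxygen on C2 is O9, its hydrogen is H9, and the hydroxyl group on C6 is unlabelled. The glycol is cut between its two carbons: the C6 end joins the amide carbon and the C2 end leaves as a molecule of its own. H9 passes from O9 to O10. C2-O9 rises to a double bond, and C1-O10 drops to a single bond. At the saddle point six of the seven named atoms form a ring, and N7 lies outside it. One product is formaldehyde, with C2 and O9 as its carbonyl pair. In the other, C1 is a saturated carbon bearing four different groups: the new hydroxyl group H9-O10, the amino group on N7, the acetyl group and a new hydroxymethyl group through C6. Barriers from the separated molecules, in electronic energy, in the gas phase, on geometries optimised at B3LYP-D3(BJ)/def2-SVP. From B3LYP/def2-SVP to B3LYP-D3(BJ)/def2-SVP this step's barrier goes from 70.4 kcal/mol to 61.6 kcal/mol: by -8.8 kcal/mol. For that change the class's median is -6.4 kcal/mol over 119 steps computed alike; eight of ten lie between -8.1 kcal/mol and -5.0 kcal/mol; this step lies under the lower end of that span. Take the barrier at B3LYP/def2-SVP of a next step computed alike and add the median of its class; the barrier at B3LYP-D3(BJ)/def2-SVP should lie within 1.7 kcal/mol of that: eight of ten or more of the counted steps lay inside. 8.8 kcal/mol is this step's miss with nothing added, 2.4 kcal/mol its miss with the median added (70.4 kcal/mol gives 64.0 kcal/mol, against 61.6 kcal/mol at B3LYP-D3(BJ)/def2-SVP); the second is outside the allowance. This step is itself among the 119 steps counted.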